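As drawn in `C[CH:9]=[O:4].C[C:5](C)=[CH:3]N>>C[CH:9]1[O:4][C:5](C)(C)[CH:3]1N`, a methyl group and a hydrogen sit on the carbonyl carbon C9, which is double-bonded to O4; on the other molecule, two methyl groups sit on C5, and C3, double-bonded to C5, carries an amino group and a hydrogen. The bonds that change in this step: a carbon-carbon bond forms, a carbon-oxygen bond forms, a carbon-carbon double bond becomes a single bond and a carbon-oxygen double bond becomes a single bond; the members of its class, steps that start from two molecules, drawn from a public data set and recomputed here, share this pattern. The class takes in which changing bonds share an atom and leaves out all else in a structure; in size the members go up to 10 non-hydrogen atoms. Now the step in labels, for later me. Acetaldehyde brings the carbon-oxygen double bond, and the other molecule, an enamine with four carbons and one nitrogen, brings the carbon-carbon double bond. C3-C9 forms, joining the carbon with the amino group to the carbonyl carbon. C5-O4 forms, joining the carbon with the two methyl groups to the carbonyl oxygen. C5-C3 drops to a single bond and C9-O4 drops to a single bond in the same step. At the saddle point, C3, C5, O4 and C9 make up a ring of four atoms. What is new in the product is an oxetane ring: four-membered, three carbons and one oxygen. O4 now links C9 and C5, and C3 links them on the other side. Both barriers count from the separated molecules, at B3LYP-D3(BJ)/def2-SVP in the gas phase, with geometries and harmonic frequencies of that level; in this class two molecules meet at the saddle point. At absolute zero the vibrations still hold energy, the zero-point energy; its change up to the saddle point corrects the electronic barrier. For this step the calculation gives 48.1 kcal/mol in electronic energy and 49.2 kcal/mol with zero-point energy: its correction is +1.1 kcal/mol. The class is counted over 181 steps: their median correction is +1.0 kcal/mol, and four in five of them fall between +0.1 kcal/mol and +2.0 kcal/mol; the step told here lies inside that range. With only the electronic barrier of a further step in hand: add 1.0 kcal/mol, keep 1.0 kcal/mol as margin; at least four of five counted steps lay inside. Checked on this step itself: 49.1 kcal/mol from the rule, 49.2 kcal/mol from the calculation, a distance of 0.1 kcal/mol, inside the margin.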